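Start at the reactant end of the path, where you have two separate molecules and every bond stands as drawn. The step as a whole is this: `CN(C)C(=O)[C:8]#[N+:5][N-:9]C.N#CC[N:3]=[CH2:4]>>CN(C)C(=O)[C:8]1=[N:5][N:9](C)[CH2:4][N:3]1CC#N`.

Take the left-hand molecule, `CN(C)C(=O)[C:8]#[N+:5][N-:9]C`, and read it atom by atom. C8 carries the dimethylamide group and is joined to N5 by a triple bond. N5 bears a formal positive charge and is joined to N9, which bears a formal negative charge and a methyl group. Now take the right-hand molecule, `N#CC[N:3]=[CH2:4]`. N3 is joined by a double bond to C4, a methylene end, and N3 also carries a methylene group with the cyano group on it. As drawn, from left to right, this step is a 1,3-dipolar cycloaddition of a nitrile imine to an imine.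

Now read the right-hand side of the reaction, `CN(C)C(=O)[C:8]1=[N:5][N:9](C)[CH2:4][N:3]1CC#N`. The atoms C8, N5, N9, C4 and N3 make a ring of five, and the formal charges are gone. Two bonds form: C8-N3 and N9-C4. N3-C4 drops to a single bond. C8-N5 is drawn triple on the left and double on the right. The dimethylamide group stays on C8, the methyl group stays on N9, and the arm with the cyano group stays on N3.

You need two conventions for the numbers. The level is B3LYP-D3(BJ)/def2-SVP in the gas phase, the energies are given in electronic energy and a barrier is counted from the complex of the two partners, unless something else is named. The bond orders are of Wiberg's kind, in the IAO basis.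

Look now at the gap between C8 and N3, and at the gap between N9 and C4. 1% into the stretch of the path in which the bonds change, the electronic energy at B3LYP-D3(BJ)/def2-SVP in the gas phase stands at 3.2 kcal/mol above the complex of the two partners; C8-N3 is 2.72 Å long (bond order 0.04), N9-C4 is 2.57 Å long (0.08).

Walk on along the path. Where does the transition state lie? The transition state comes at 42% of the stretch of the path in which the bonds change. How far have the two forming bonds come there? The two forming bonds have made 28% of their change in bond order at the transition state, on average: by that measure (under 40% early, over 60% late) it is early; where it lies on the way, in per cent of the stretch, is another measure. Along the path the bonds change in one stage.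

How high is the barrier? The path has a 9.0 kcal/mol barrier at B3LYP-D3(BJ)/def2-SVP in the gas phase, in electronic energy, above the complex of the two partners. Beside it stands a 12.1 kcal/mol barrier at ωB97M-V/def2-TZVP//B3LYP-D3(BJ)/def2-SVP in the gas phase, in electronic energy, above the complex of the two partners.

Look once more at C8-N3 and N9-C4. 97% into the stretch of the path in which the bonds change, the electronic energy at B3LYP-D3(BJ)/def2-SVP in the gas phase stands at 35.3 kcal/mol below the complex of the two partners; C8-N3 is 1.49 Å long (bond order 0.97), N9-C4 is 1.49 Å long (0.95). The path goes on beyond the point at 97% of that stretch: the energy there is still 10.9 kcal/mol above the minimum at the product end of the path. For the step as a whole, the calculation gives a -46.2 kcal/mol reaction energy at B3LYP-D3(BJ)/def2-SVP in the gas phase, in electronic energy, between the minima at the two ends of the path.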